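`C[B:2](c1ccc(C#N)cc1)[CH2:8][C:9]#[N:5]`

Take the drawing as it stands on the board. Boron B2 carries a methyl group and a para-cyanophenyl ring, and its remaining bond goes to the methylene carbon C8. C8 is joined to the nitrile carbon C9, and C9 holds the nitrile nitrogen N5 through a triple bond. Here is the step we want to think about: `C[B:2](c1ccc(C#N)cc1)[CH2:8][C:9]#[N:5]>>C[B:2](c1ccc(C#N)cc1)[N:5]=[C:9]=[CH2:8]`. As drawn, from left to right, this step is a 1,3 shift of boron from carbon to nitrogen in alpha-boryl nitriles. The B2-C8 bond breaks and B2-N5 forms. As drawn, C8-C9 rises to a double bond and C9-N5 drops to a double bond.

What could we say from the structures alone? One would expect boron to slide along the cyano unit as the B2-C8 bond loosens. The forecaster pictured boron partly bonded to both termini at the saddle point, with the nitrile bent away from linearity. It reasoned that the aryl ring and its cyano group would leave boron short of electrons. That should strengthen the pull of boron on the nitrogen lone pair. The forecaster judged that such a shift would cost more than a simple allylic boron shift and less than homolysis. It expected the product to trade the strong nitrile triple bond for a less stable cumulated system. The new boron-nitrogen bond should be strong, with some donation from nitrogen into the empty boron orbital. The forecaster concluded that this bond would fall short of offsetting the loss and that the step would be uphill.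

Now we need a height for the saddle point. What follows is electronic energy at ωB97M-V/def2-TZVP on geometries from B3LYP-D3(BJ)/def2-SVP in the gas phase, with each barrier counted from the reactant at its lowest located minimum, wherever nothing else is named. The calculation arrives at a barrier that comes to 25.5 kcal/mol above the reactant at its lowest located minimum, in electronic energy at ωB97M-V/def2-TZVP//B3LYP-D3(BJ)/def2-SVP in the gas phase. The blind forecast of 24.0 kcal/mol for the barrier in electronic energy above the reactant at its lowest located minimum at ωB97M-V/def2-TZVP//B3LYP-D3(BJ)/def2-SVP in the gas phase lies 1.5 kcal/mol under the calculated value and counts as a hit.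

That is one number for this saddle point, and we can walk through its neighbours, one kind of energy at a time. With zero-point energy included, we have a barrier that comes to 24.9 kcal/mol above the reactant at its lowest located minimum, in electronic energy with zero-point energy at ωB97M-V/def2-TZVP//B3LYP-D3(BJ)/def2-SVP in the gas phase. The enthalpy of activation is the heat content of the saddle point minus that of the reactant, with zero-point and thermal energy counted on both sides. Next on the board comes a barrier that comes to 24.3 kcal/mol above the reactant at its lowest located minimum, in enthalpy at ωB97M-V/def2-TZVP//B3LYP-D3(BJ)/def2-SVP in the gas phase. Free energy brings us to a barrier that comes to 26.8 kcal/mol above the reactant at its lowest located minimum, in free energy (harmonic, 1 atm) at ωB97M-V/def2-TZVP//B3LYP-D3(BJ)/def2-SVP in the gas phase. Treating the low modes separately, we write down a barrier that comes to 26.0 kcal/mol above the reactant at its lowest located minimum, in free energy (low modes after Grimme, 1 atm) at ωB97M-V/def2-TZVP//B3LYP-D3(BJ)/def2-SVP in the gas phase. For the other standard state, we note a barrier that comes to 26.8 kcal/mol above the reactant at its lowest located minimum, in free energy (harmonic, 1 M) at ωB97M-V/def2-TZVP//B3LYP-D3(BJ)/def2-SVP in the gas phase. With both changes in place, we have a barrier that comes to 26.0 kcal/mol above the reactant at its lowest located minimum, in free energy (low modes after Grimme, 1 M) at ωB97M-V/def2-TZVP//B3LYP-D3(BJ)/def2-SVP in the gas phase.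

Let us keep the structures and change the functional and basis set. Level after level on the same structures (the saddle point and the minima on both sides, from B3LYP-D3(BJ)/def2-SVP), the barrier in electronic energy above the reactant at its lowest located minimum in the gas phase reads 26.0 kcal/mol at B3LYP-D3(BJ)/def2-SVP, 22.5 kcal/mol at PBE0-D3(BJ)/def2-SVP, 27.0 kcal/mol at ωB97X-D/def2-TZVP and 25.5 kcal/mol at ωB97M-V/def2-TZVP. Going from B3LYP-D3(BJ)/def2-SVP to PBE0-D3(BJ)/def2-SVP//B3LYP-D3(BJ)/def2-SVP, in electronic energy in the gas phase, lowers the barrier, counted from the reactant at its lowest located minimum, by 3.5 kcal/mol. Going from B3LYP-D3(BJ)/def2-SVP to ωB97X-D/def2-TZVP//B3LYP-D3(BJ)/def2-SVP, in electronic energy in the gas phase, moves the barrier, counted from the reactant at its lowest located minimum, by 1.0 kcal/mol: the two values count as about the same.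

Continuum solvent goes on the board at the end of this walk. The barrier, counted from the reactant at its lowest located minimum, rises by 1.4 kcal/mol on the way from the gas phase into a conductor-like polarizable continuum model of toluene, at B3LYP-D3(BJ)/def2-SVP, in electronic energy. The barrier, counted from the reactant at its lowest located minimum, rises by 2.6 kcal/mol on the way from the gas phase into a conductor-like polarizable continuum model of acetonitrile, at B3LYP-D3(BJ)/def2-SVP, in electronic energy. The barrier, counted from the reactant at its lowest located minimum, rises by 2.8 kcal/mol on the way from the gas phase into the SMD (solvation model based on density) continuum model of acetonitrile, at B3LYP-D3(BJ)/def2-SVP, in electronic energy.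

That leaves the place where the step leads. The path ends at a reaction energy that comes to -1.6 kcal/mol between the minima at the two ends of the path, in electronic energy at ωB97M-V/def2-TZVP//B3LYP-D3(BJ)/def2-SVP in the gas phase. We also write down a reaction energy that comes to -1.3 kcal/mol between the reactant and the product, each at its lowest located minimum, in electronic energy at ωB97M-V/def2-TZVP//B3LYP-D3(BJ)/def2-SVP in the gas phase. The geometry's own level gives a reaction energy that comes to -8.7 kcal/mol between the minima at the two ends of the path, in electronic energy at B3LYP-D3(BJ)/def2-SVP in the gas phase. As to the end of the step, the blind forecast of 5.0 kcal/mol for the reaction energy in electronic energy between the reactant and the product, each at its lowest located minimum at ωB97M-V/def2-TZVP//B3LYP-D3(BJ)/def2-SVP in the gas phase lies 6.3 kcal/mol over the calculated value.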